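`[CH2:6]=[CH2:9].[H]/N=N\[C:1](=O)[CH2:7]C`

Start with the ring of four reacting atoms at the saddle point, C1, C9, C6 and C7, where the bonds change, and read those atoms off the reaction: `[CH2:6]=[CH2:9].[H]/N=N\[C:1](=O)[CH2:7]C>>[H]/N=N\[C:1](=O)[CH2:9][CH2:6][CH2:7]C`. Sorted by what happens to the bonds, this step stands with steps that start from two molecules, from a public data set, recomputed at one level, in which likewise two carbon-carbon bonds form, a carbon-carbon bond breaks and a carbon-carbon double bond becomes a single bond. Of a structure only the changing bonds, and which of them have an atom in common, decide on membership; 10 non-hydrogen atoms is the largest member's size. What do you have on the left? Two molecules. One is ethene: C6 and C9 share the double bond, and each is a methylene end with two hydrogens. The other has a carbonyl carbon, C1, and C1 carries three things: the carbonyl oxygen, a nitrogen of a nitrogen-nitrogen double bond whose outer nitrogen bears one hydrogen, and C7. C7 is a methylene carbon that bears a methyl group. Which bonds change, then? You can read them from the labels. C7-C1 breaks. C9-C1 forms, C6-C7 forms, and C9-C6 drops to a single bond. Where do the two carbons of ethene stand on the right? Between C1 and C7. In the product C1 bears C9 beside its oxygen and nitrogen, and C7 bears C6 beside its methyl group. From C1 to the methyl carbon you now count an unbranched chain of five carbons. One level throughout, B3LYP-D3(BJ)/def2-SVP, gas phase, geometries and harmonic frequencies included; in this class two molecules meet at the saddle point; each barrier is taken from the separated molecules. To the electronic barrier is added the change in zero-point energy, the energy that a molecule's vibrations keep even at absolute zero. With zero-point energy the barrier of this step reads 65.6 kcal/mol, in electronic energy 64.2 kcal/mol: they differ by the correction, +1.4 kcal/mol. +0.9 kcal/mol is the median correction over 186 of the class's steps, and +0.1 kcal/mol to +1.5 kcal/mol holds four in five of them; the step told here lies inside that range. On a further step of the class add 0.9 kcal/mol to the electronic barrier and keep a margin of 0.8 kcal/mol: that held in at least four of five counted steps. Applied here the rule yields 65.1 kcal/mol, the calculation 65.6 kcal/mol; that leaves 0.5 kcal/mol, which is inside the margin.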